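`CC[C:5]#[N+:1][CH2-:6].CS/[CH:3]=[CH:4]/C`

Bonds to make: C5-C3 and C6-C4, in this step: `CC[C:5]#[N+:1][CH2-:6].CS/[CH:3]=[CH:4]/C>>CC[C:5]1=[N:1][CH2:6][C@H:4](C)[C@H:3]1SC`. Two bonds form, and every atom of both partners stays in the product. C3-C4 drops to a single bond, and C5-N1 drops from a triple to a double bond. C5 carries the ethyl group. C6 is the methylene end, with a formal minus charge, and N1 holds the formal plus charge. C3 carries the methylthio group and C4 carries the methyl group. In the product both formal charges are gone, and C3 and C4 are stereocentres. The product holds a five-membered ring with one nitrogen in it.

As drawn, from left to right, this step is a 1,3-dipolar cycloaddition of a nitrile ylide to an alkene.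

That settles the structures. Now the open questions. How high is the barrier? From which starting point do I count it? What happens to the number when I keep the geometries and change the level? Where does the step end up?

I take them in that order, and I need a convention for the energies now. Unless something else is named, barriers are counted from the separated molecules and given in electronic energy, in the gas phase, at ωB97M-V/def2-TZVP//B3LYP-D3(BJ)/def2-SVP. For this saddle point the calculation gives a 5.6 kcal/mol barrier at ωB97M-V/def2-TZVP//B3LYP-D3(BJ)/def2-SVP in the gas phase, in electronic energy, above the separated molecules.

Next, the zero. The two molecules also form a complex, and that minimum is a starting point of its own. I move the zero there. The same saddle point now carries a 10.5 kcal/mol barrier at ωB97M-V/def2-TZVP//B3LYP-D3(BJ)/def2-SVP in the gas phase, in electronic energy, above the complex of the two partners. How far apart do the two zeros lie? Counted from the complex of the two partners the barrier in electronic energy at B3LYP-D3(BJ)/def2-SVP in the gas phase is 7.0 kcal/mol higher than counted from the separated molecules. One caution: in a basis of this size each partner borrows the other's basis functions once the two are close, which lowers the complex and the transition state by a few kcal/mol against the separated molecules (basis-set superposition).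

Now to the third question. Keeping the structures of the saddle point and of the minima on both sides as B3LYP-D3(BJ)/def2-SVP gave them, the barrier in electronic energy above the separated molecules in the gas phase is 2.8 kcal/mol at B3LYP-D3(BJ)/def2-SVP, 9.5 kcal/mol at B3LYP/6-31G(d), 4.8 kcal/mol at B3LYP-D3(BJ)/def2-TZVP, 3.4 kcal/mol at M06-2X/6-31G(d) and 5.6 kcal/mol at ωB97M-V/def2-TZVP.

Each of those values can also be read as a shift, and I write the shifts down one at a time. Set against B3LYP-D3(BJ)/def2-SVP, B3LYP/6-31G(d)//B3LYP-D3(BJ)/def2-SVP raises the barrier, counted from the separated molecules, by 6.7 kcal/mol; both barriers are in electronic energy in the gas phase. Next, set against B3LYP-D3(BJ)/def2-SVP, B3LYP-D3(BJ)/def2-TZVP//B3LYP-D3(BJ)/def2-SVP raises the barrier, counted from the separated molecules, by 2.0 kcal/mol; both barriers are in electronic energy in the gas phase. Then, set against B3LYP-D3(BJ)/def2-SVP, M06-2X/6-31G(d)//B3LYP-D3(BJ)/def2-SVP moves the barrier, counted from the separated molecules, by 0.6 kcal/mol: the two values count as about the same; both barriers are in electronic energy in the gas phase.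

That leaves the last question, the end of the path at the ring `CCC1=NC[C@H](C)[C@H]1SC`. The step has a reaction energy of -72.5 kcal/mol at ωB97M-V/def2-TZVP//B3LYP-D3(BJ)/def2-SVP in the gas phase, in electronic energy, between the minima at the two ends of the path. It also has a reaction energy of -63.8 kcal/mol at B3LYP-D3(BJ)/def2-SVP in the gas phase, in electronic energy, between the minima at the two ends of the path.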